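Take the groups on the reacting atoms in `CC(=O)[N-:8]/[N+:6](C)=[N:2]/C.CC(=O)O[CH:1]=[CH2:9]>>CC(=O)O[C@H:1]1[N:2](C)[N:6](C)[N:8](C(C)=O)[CH2:9]1`: an acetyl group sits on N8, a methyl group on N6 and another methyl group on N2, and in the alkene an acetoxy group and a hydrogen sit on C1, while C9 is a methylene end with two hydrogens. As drawn, from left to right, this step is a 1,3-dipolar cycloaddition of an azimine to an alkene.

What are the two molecules? On the left you have the azimine `C/[N:2]=[N+:6](\C)[N-:8]C(C)=O`, an open chain of three nitrogens running N8, N6, N2. You can read its formal charges straight from the drawing: N8 carries the minus charge, N6 carries the plus charge, and N2 is neutral, joined to N6 by a double bond. Beside it stands vinyl acetate, `[CH2:9]=[CH:1]OC(C)=O`, with its carbon-carbon double bond between C1 and C9 and its ester oxygen attached to C1.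

Which atoms meet? Follow the labels and you see that the two ends of the nitrogen chain go to the two alkene carbons. N2-C1 forms, and N8-C9 forms. What becomes of the double bonds? N2-N6 drops to a single bond, and C1-C9 drops to a single bond.

Now look at what is new on the right. The product `CC(=O)O[C@@H:1]1[CH2:9][N:8](C(C)=O)[N:6](C)[N:2]1C` is a saturated five-membered ring of three nitrogens and two carbons, with no formal charge on any atom. C1 now bears N2, its acetoxy group and its hydrogen, and it is drawn as a stereocentre. C9 is a ring methylene bonded to N8, and N8 keeps its acetyl group.

Geometries from B3LYP-D3(BJ)/def2-SVP; on them electronic energies in the gas phase, barriers from the separated molecules. The transition state computed for this step is the endo one. +9.7 kcal/mol: by so much this step's barrier moves from B3LYP-D3(BJ)/def2-SVP, 7.0 kcal/mol, to ωB97M-V/def2-TZVP, 16.7 kcal/mol. That move has a median of +7.6 kcal/mol in its class (154 steps computed alike) and runs from +5.4 kcal/mol to +9.5 kcal/mol in eight of ten: this step lies over the upper end of that span. Add the class's median to a barrier at B3LYP-D3(BJ)/def2-SVP: in eight of ten or more of these steps the sum lay within 2.2 kcal/mol of the barrier at ωB97M-V/def2-TZVP; on a next step of the class allow for as much. On this step itself 7.0 kcal/mol with the median added gives 14.6 kcal/mol, 2.1 kcal/mol from the 16.7 kcal/mol at ωB97M-V/def2-TZVP: within that allowance.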